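Start with what is drawn in `CC/[CH:5]=[N+:4](/C)[O-:8].CO/[CH:1]=[CH:2]/C#N>>CC[C@H:5]1[N:4](C)[O:8][C@@H:1](OC)[C@@H:2]1C#N`. In the left partner, C5 carries an ethyl group and a hydrogen and is double-bonded to N4. N4 carries a methyl group and the positive charge, and O8 on N4 carries the negative charge. In the right partner, C1 carries the methoxy group, C2 carries the cyano group, and a double bond joins C1 and C2. Reading across the arrow, C5-C2 forms and O8-C1 forms. C5-N4 drops to a single bond, and C2-C1 drops to a single bond. The product holds a five-membered ring of C5, N4, O8, C1 and C2.

As drawn, from left to right, this step is a 1,3-dipolar cycloaddition of a nitrone to an alkene.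

The forecaster reasoned that the ring would close in one concerted event. It thought that the ethyl group on C5 and the methyl group on N4 would add some cost. The forecaster argued that an electronic energy would charge nothing for bringing two molecules together. For the overall change, the forecaster reasoned that two pi bonds would become two sigma bonds, one of them to oxygen. It thought that closing the ring and losing the conjugation of the methoxy and cyano groups would take back part of that gain.

Now the energies. Unless something else is named, barriers are counted from the separated molecules and given in electronic energy, in the gas phase, at ωB97M-V/def2-TZVP//B3LYP-D3(BJ)/def2-SVP. The calculation finds a barrier that comes to 8.6 kcal/mol in electronic energy above the separated molecules at ωB97M-V/def2-TZVP//B3LYP-D3(BJ)/def2-SVP in the gas phase. The blind forecast of 13.0 kcal/mol for the barrier in electronic energy above the separated molecules at ωB97M-V/def2-TZVP//B3LYP-D3(BJ)/def2-SVP in the gas phase turned out 4.4 kcal/mol too high.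

The other zero is the complex of the two partners. From that starting point the path shows a barrier that comes to 17.9 kcal/mol in electronic energy above the complex of the two partners at ωB97M-V/def2-TZVP//B3LYP-D3(BJ)/def2-SVP in the gas phase.

The same geometries can go to other levels. Side by side, the barrier in electronic energy above the separated molecules in the gas phase, always with the saddle point and the minima on both sides as optimised at B3LYP-D3(BJ)/def2-SVP, comes to 4.5 kcal/mol at B3LYP-D3(BJ)/def2-SVP, 7.3 kcal/mol at M06-2X/6-311+G(d,p), 11.7 kcal/mol at ωB97X-D/def2-TZVP and 8.6 kcal/mol at ωB97M-V/def2-TZVP. Taking the geometry's own level as the reference, from B3LYP-D3(BJ)/def2-SVP to M06-2X/6-311+G(d,p)//B3LYP-D3(BJ)/def2-SVP the barrier, counted from the separated molecules, rises by 2.8 kcal/mol; both barriers are in electronic energy in the gas phase. The second comparison has the same form: from B3LYP-D3(BJ)/def2-SVP to ωB97X-D/def2-TZVP//B3LYP-D3(BJ)/def2-SVP the barrier, counted from the separated molecules, rises by 7.2 kcal/mol; both barriers are in electronic energy in the gas phase.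

Last comes the medium. At B3LYP-D3(BJ)/def2-SVP, in electronic energy, a conductor-like polarizable continuum model of toluene in place of the gas phase raises the barrier, counted from the separated molecules, by 2.6 kcal/mol, and at B3LYP-D3(BJ)/def2-SVP, in electronic energy, the SMD (solvation model based on density) continuum model of toluene in place of the gas phase raises the barrier, counted from the separated molecules, by 2.8 kcal/mol. In the same way, at B3LYP-D3(BJ)/def2-SVP, in electronic energy, a conductor-like polarizable continuum model of acetonitrile in place of the gas phase raises the barrier, counted from the separated molecules, by 5.0 kcal/mol, and at B3LYP-D3(BJ)/def2-SVP, in electronic energy, the SMD (solvation model based on density) continuum model of acetonitrile in place of the gas phase raises the barrier, counted from the separated molecules, by 4.5 kcal/mol.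

That leaves where the step leads. The path closes with a reaction energy that comes to -22.3 kcal/mol in electronic energy between the minima at the two ends of the path at ωB97M-V/def2-TZVP//B3LYP-D3(BJ)/def2-SVP in the gas phase. The geometry's own method returns a reaction energy that comes to -15.1 kcal/mol in electronic energy between the minima at the two ends of the path at B3LYP-D3(BJ)/def2-SVP in the gas phase. The step also has a reaction energy that comes to -32.3 kcal/mol in electronic energy between the separate, relaxed molecules of the two sides at ωB97M-V/def2-TZVP//B3LYP-D3(BJ)/def2-SVP in the gas phase. The blind forecast of -20.0 kcal/mol for the reaction energy in electronic energy between the separate, relaxed molecules of the two sides at ωB97M-V/def2-TZVP//B3LYP-D3(BJ)/def2-SVP in the gas phase turned out 12.3 kcal/mol too high.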